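The groups that sit on the reacting atoms can be read directly from the reaction as drawn: `C[C:8]1(C)[C:9](=O)[O:4][C@@H:7]1C1OCCO1>>C[C:8](C)=[CH:7]C1OCCO1.O=[C:9]=[O:4]`. As drawn, from left to right, this step is a loss of carbon dioxide from a beta-lactone ([2+2] cycloreversion to an alkene). The reactant `C[C:8]1(C)[C:9](=O)[O:4][C@@H:7]1C1OCCO1` is built around a lactone ring of four members, made up of C7, C8, C9 and O4. C8 is a quaternary carbon: it bears two methyl groups and is bonded within the ring to C7 and to C9. C9 is the carbonyl carbon of the lactone; besides its exocyclic oxygen, it is bonded to C8 and to the ring oxygen O4. O4 links C9 to C7. C7 is the one ring carbon that carries a hydrogen, and it is a stereocentre, drawn with a defined configuration. Its remaining substituent is a dioxolane ring, a five-membered cyclic acetal, attached through the carbon that stands between the two acetal oxygen atoms. That acetal carbon lies next to the reacting atoms, and none of its bonds stands among those that change. Two bonds of the lactone ring break, C8-C9 and C7-O4, and they lie opposite each other in the ring. The two molecules that result each carry one of the other two ring bonds. In the alkene `C[C:8](C)=[CH:7]C1OCCO1`, C8-C7 rises to a double bond; C8 keeps its two methyl groups, C7 keeps its hydrogen and the dioxolane ring, and C7 is a stereocentre no longer. In carbon dioxide, `O=[C:9]=[O:4]`, O4-C9 rises to a double bond, and C9 now bears two oxygen atoms and nothing else.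

Geometries from B3LYP-D3(BJ)/def2-SVP; on them electronic energies in the gas phase, barriers from the reactant at its lowest located minimum. This step's barrier is 38.9 kcal/mol at B3LYP-D3(BJ)/def2-SVP and 36.7 kcal/mol at B3LYP-D3(BJ)/def2-TZVP: it moves by -2.2 kcal/mol. The 166 steps of its class computed alike show -3.1 kcal/mol in the median for that change, eight of ten between -3.9 kcal/mol and -2.3 kcal/mol: this step lies over the upper end of that span. The barrier at B3LYP-D3(BJ)/def2-SVP with the class's median added came within 0.8 kcal/mol of the barrier at B3LYP-D3(BJ)/def2-TZVP in eight of ten or more of these steps: allow for as much on a next step of the class. Held against this step: the sum, 35.8 kcal/mol, lies 0.9 kcal/mol from the barrier at B3LYP-D3(BJ)/def2-TZVP, 36.7 kcal/mol: outside the allowance.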